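In `O=[c:9]1[o:1][n:2][c:4](-[c:8]2ccccc2-c2cccnc2)[o:5]1>>O=[C:9]=[O:1].c1cncc(-c2cccc[c:8]2[N:2]=[C:4]=[O:5])c1`, C8-N2 forms, while C8-C4, N2-O1 and C9-O5 break. The step drawn here, read from left to right, is a loss of carbon dioxide from a dioxazolone to an isocyanate (the Lossen type).

The left side holds one molecule, `O=[c:9]1[o:1][n:2][c:4](-[c:8]2ccccc2-c2cccnc2)[o:5]1`. It is built on a five-membered ring of C9, O1, N2, C4 and O5. C9 is the ring's carbonyl carbon: it stands between the ring oxygens O1 and O5 and carries an unlabelled oxygen outside the ring. N2 stands between O1 and C4. C4 carries the aryl group through C8, a carbon of a benzene ring. The carbon next to C8 in that benzene ring bears a pyridine ring, joined through a carbon with one carbon between it and the pyridine nitrogen.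

The right side holds two molecules, and the five-membered ring is gone. One is carbon dioxide, `O=[C:9]=[O:1]`. It is made of C9, O1 and the oxygen that C9 already carried outside the ring. O1-C9 rises to a double bond. The other is the isocyanate, `[O:5]=[C:4]=[N:2][c:8]1ccccc1-c1cccnc1`. Here C8 carries N2 in place of C4, so the aryl group has moved from carbon to nitrogen. O5 has parted from C9 and stands on C4 alone. C4-O5 rises to a double bond. The atoms N2, C4 and O5 make up the isocyanate group on the benzene ring, with the pyridine ring still on the carbon next to C8.

The class is one in which one molecule becomes two; both reaction energies are differences between the separate, relaxed molecules of the two sides, product side less reactant side; everything here is at B3LYP-D3(BJ)/def2-SVP in the gas phase, the geometries and harmonic frequencies too. In electronic energy the reaction energy is -44.3 kcal/mol, with zero-point energy -46.8 kcal/mol: this step's correction comes to -2.5 kcal/mol. The correction is a change in zero-point energy, the energy that every vibration keeps even at absolute zero: where one molecule splits, some of its vibrations turn into translation and rotation of the two parts, which takes from the product side's zero-point energy. Taking every class together, over 8,144 computed steps in which one molecule becomes two, none larger than 24 non-hydrogen atoms, the median of the corrections is -3.8 kcal/mol and four in five fall between -5.0 kcal/mol and -2.4 kcal/mol; for any such step of a class not counted here: take 3.8 kcal/mol off its electronic reaction energy; margin 1.4 kcal/mol. For the 256 steps counted in this class alone the correction has a median of -2.6 kcal/mol and spans -2.8 kcal/mol to -2.5 kcal/mol in four cases of five; this step's own correction lies at the upper end of that range. The class's rule gives a further step's reaction energy with zero-point energy as its electronic reaction energy less 2.6 kcal/mol, give or take 0.2 kcal/mol, as far as that range reaches from the median; it is the correction's spread that the margin measures: how accurate the reaction energy is at this level is another matter. Worked on this step, the rule by the count of molecules gives -48.1 kcal/mol; computed: -46.8 kcal/mol; 1.3 kcal/mol apart, inside the count's margin of 1.4 kcal/mol. The class's rule yields -44.3 kcal/mol less 2.6 kcal/mol, that is -46.9 kcal/mol, and leaves 0.1 kcal/mol to the computed -46.8 kcal/mol: inside the class's margin of 0.2 kcal/mol; the nearer estimate is the class's.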